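The question is where, on the path of `[CH:8]#[N+:2][NH-:3].CC(C)(C)OC[C:4]#[CH:1]>>CC(C)(C)OC[c:4]1[nH:3][n:2][cH:8][cH:1]1`, the transition state lies, how high it stands and how much energy lies between the two ends of the path.

The ring of atoms in which the bonds change has five members: C8, N2, N3, C4 and C1. Three of them come from `[CH:8]#[N+:2][NH-:3]`. C8 is a carbon with one hydrogen, joined by a triple bond to N2; N2 carries the formal positive charge, and N3, which bears one hydrogen, carries the formal negative charge. The other two come from `CC(C)(C)OC[C:4]#[CH:1]`. C1 is the terminal alkyne carbon with its hydrogen, and C4 is the inner alkyne carbon, which bears the methylene group that links it through oxygen to the tert-butyl group. That side chain stands outside the ring.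

The step drawn here, read from left to right, is a 1,3-dipolar cycloaddition of a nitrile imine to an alkyne.

Two bonds form as drawn, C8-C1 and N3-C4, and these two close the ring. The product `CC(C)(C)OC[c:4]1[nH:3][n:2][cH:8][cH:1]1` is a five-membered ring with two adjacent nitrogens, and the side chain hangs on the carbon next to the nitrogen that holds the hydrogen. C8-N2 and C1-C4 are drawn as triple bonds on the left and stand as ring bonds on the right. The hydrogens on C1, C8 and N3 stay where they are.

Now the path. The bond orders are of Wiberg's kind, in the IAO basis and the charges are IAO charges. What follows is electronic energy at B3LYP-D3(BJ)/def2-SVP in the gas phase, with each barrier counted from the complex of the two partners, wherever nothing else is named.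

The atoms to look at are the pairs C8 and C1, and N3 and C4. The point at 2% of the stretch of the path in which the bonds change has an electronic energy at B3LYP-D3(BJ)/def2-SVP in the gas phase of 8.9 kcal/mol above the complex of the two partners, with 2.56 Å for C8-C1 (bond order 0.09), 2.65 Å for N3-C4 (0.07).

Where does the transition state lie? The transition state is reached at 19% of the stretch of the path in which the bonds change.

How far have the two forming bonds come there? The two forming bonds have made 16% of their change in bond order at the transition state, on average: by that measure (under 40% early, over 60% late) it is early; where it lies on the way, in per cent of the stretch, is another measure.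

How high does the transition state stand? The calculation gives a barrier of 11.5 kcal/mol at B3LYP-D3(BJ)/def2-SVP in the gas phase, in electronic energy, above the complex of the two partners. Beside it stands a barrier of 12.7 kcal/mol at ωB97M-V/def2-TZVP//B3LYP-D3(BJ)/def2-SVP in the gas phase, in electronic energy, above the complex of the two partners.

The bonds to read again are C8-C1 and N3-C4. The point at 98% of the stretch of the path in which the bonds change has an electronic energy at B3LYP-D3(BJ)/def2-SVP in the gas phase of 88.6 kcal/mol below the complex of the two partners, with 1.44 Å for C8-C1 (bond order 1.27), 1.45 Å for N3-C4 (1.18). The path goes on beyond the point at 98% of that stretch: the energy there is still 15.7 kcal/mol above the minimum at the product end of the path. The calculation finds a reaction energy of -104.3 kcal/mol at B3LYP-D3(BJ)/def2-SVP in the gas phase, in electronic energy, between the minima at the two ends of the path.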